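`C[N+:5](C)([C@@H:8](C1OCCO1)[CH:3]=[CH2:6])[O-:1]`

Two methyl groups sit on N5 in `C[N+:5](C)([C@@H:8](C1OCCO1)[CH:3]=[CH2:6])[O-:1]>>C[N:5](C)[O:1][CH2:6]/[CH:3]=[CH:8]/C1OCCO1`, and C8, the neighbour of N5, carries a ring with two oxygen atoms.

As drawn, from left to right, this step is a [2,3]-Meisenheimer rearrangement of an allylic amine oxide.

The reactant, `[CH2:6]=[CH:3][C@H:8](C1OCCO1)[N+:5](C)(C)[O-:1]`, is an amine oxide: N5 bears a formal positive charge, and O1, bonded to it, a formal negative charge. C8 is a stereocentre, with N5, a hydrogen, a ring carbon and the vinyl carbon C3 as its four substituents. C3 is double-bonded to C6, a terminal methylene carbon. The ring has five members, and its two oxygen atoms flank the carbon that is attached to the open chain.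

The product, `C[N:5](C)[O:1][CH2:6]/[CH:3]=[CH:8]/C1OCCO1`, is a neutral alkoxyamine, and neither N5 nor O1 bears a formal charge in it. The new bond is C6-O1, which makes C6 a methylene carbon between O1 and C3. C8-N5 breaks. C3-C8 rises to a double bond, drawn trans, and C6-C3 drops to a single bond. C8 is now an alkene carbon, bonded to C3, a hydrogen and the ring carbon, and it is no longer a stereocentre.

By reaction energy is meant the difference between the reactant and the product, each at its lowest located minimum; the two levels differ in how the energy is computed, not in the structures: the geometries are those of B3LYP-D3(BJ)/def2-SVP; all energies are electronic energies in the gas phase.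

From B3LYP-D3(BJ)/def2-SVP to ωB97M-V/def2-TZVP this step's reaction energy goes from -14.6 kcal/mol to -11.9 kcal/mol: the reaction energy shifts by +2.7 kcal/mol.

Among the 91 steps counted for this class, shifts run from +1.3 kcal/mol to +4.1 kcal/mol in eight cases of ten, with a median of +3.3 kcal/mol; this step, not one of those counted, lies inside that span.

Given a further step of the class, the reaction energy at ωB97M-V/def2-TZVP is estimated as the one at B3LYP-D3(BJ)/def2-SVP plus 3.3 kcal/mol, with a margin of 2.0 kcal/mol, as far as that span reaches from the median; it is the shift's spread that the margin measures: how near either level comes to the true value is another matter; a margin of more than half the median (2.0 kcal/mol on 3.3 kcal/mol) leaves the sign of the shift settled in eight cases of ten and its size open between +1.3 kcal/mol and +4.1 kcal/mol: what carries over is which way, not how far.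

This step by the rule: -14.6 kcal/mol plus 3.3 kcal/mol comes to -11.3 kcal/mol; the calculation at ωB97M-V/def2-TZVP has -11.9 kcal/mol; the difference, 0.6 kcal/mol, is inside the margin; taken over unchanged, the value at B3LYP-D3(BJ)/def2-SVP would lie 2.7 kcal/mol from the one at ωB97M-V/def2-TZVP.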